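What happens when `CC(C)/C=[S+]/[O-]` meets `C=Cc1cccc(Cl)c1`, and how high is the barrier on each way of joining them?

Let us begin with the drawings. In `CC(C)/[CH:6]=[S+:8]/[O-:5]` C6 carries an isopropyl group and one hydrogen, and it is bonded to S8, which carries O5. In `Clc1cccc([CH:3]=[CH2:7])c1` C3 bears the chlorophenyl ring and C7 is the bare methylene end. The two ends of the chain, C6 and O5, can each take one alkene carbon, and a ring of five atoms closes through C6, S8, O5, C3 and C7. That leaves a fork with two orientations. In `CC(C)/[CH:6]=[S+:8]/[O-:5].Clc1cccc([CH:3]=[CH2:7])c1>>CC(C)[C@H:6]1[S:8][O:5][C@H:3](c2cccc(Cl)c2)[CH2:7]1` C6-C7 forms and O5-C3 forms, with the substituted carbon at oxygen. In `CC(C)/[CH:6]=[S+:8]/[O-:5].Clc1cccc([CH:3]=[CH2:7])c1>>CC(C)[C@H:6]1[S:8][O:5][CH2:7][C@H:3]1c1cccc(Cl)c1` C6-C3 forms and O5-C7 forms, with the substituted carbon at carbon. Each orientation has an exo and an endo path, which share their bonds and differ in name. The exo substituted carbon at oxygen path ends in `CC(C)[C@@H]1C[C@@H](c2cccc(Cl)c2)OS1`, the endo substituted carbon at carbon path in `CC(C)[C@H]1SOC[C@H]1c1cccc(Cl)c1`, the exo substituted carbon at carbon path in `CC(C)[C@@H]1SOC[C@H]1c1cccc(Cl)c1` and the endo substituted carbon at oxygen path in `CC(C)[C@@H]1C[C@H](c2cccc(Cl)c2)OS1`.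

What would one expect from these structures alone? The forecaster reasoned that C7 would be the richest end of the alkene. It reasoned that C6 would best accept the contact with C7 and that O5 would close onto C3. It thought that the chlorophenyl ring would stabilize a positive charge developing at C3. The forecaster argued that C3 beside the isopropyl-bearing C6 would put two substituents on adjacent ring atoms. It expected that both paths with the substituted carbon at oxygen would lie below both paths with it at carbon. The forecaster judged that exo would keep the aryl ring clear of the sulfur and the isopropyl group. It expected that exo would lie below endo in each pair, and that the endo path with the substituted carbon at carbon would be the highest of the four.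

The level is ωB97M-V/def2-TZVP//B3LYP-D3(BJ)/def2-SVP in the gas phase and the energies are given in electronic energy, unless something else is named; a barrier is counted from the separated molecules. The blind forecast that the barriers would rise in the order the exo substituted carbon at oxygen path, the endo substituted carbon at oxygen path, the exo substituted carbon at carbon path and the endo substituted carbon at carbon path does not hold: in rising order of the barrier in electronic energy above the separated molecules at ωB97M-V/def2-TZVP//B3LYP-D3(BJ)/def2-SVP in the gas phase: the endo substituted carbon at oxygen path, 15.3 kcal/mol; the endo substituted carbon at carbon path, 16.6 kcal/mol, and the exo substituted carbon at oxygen path, 17.5 kcal/mol, about the same; the exo substituted carbon at carbon path, 18.7 kcal/mol.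

Take the two endo paths side by side. The endo substituted carbon at oxygen path is favoured over the endo substituted carbon at carbon path, of the paths computed. In the calculation, the barrier in electronic energy above the separated molecules at ωB97M-V/def2-TZVP//B3LYP-D3(BJ)/def2-SVP in the gas phase of the endo substituted carbon at carbon path lies 1.3 kcal/mol above that of the endo substituted carbon at oxygen path. Some of the other levels tried give a different verdict, and for comparison the geometry's own level gives a 3.5 kcal/mol barrier in electronic energy above the separated molecules at B3LYP-D3(BJ)/def2-SVP in the gas phase on the endo substituted carbon at oxygen path. Beside it stands a 4.9 kcal/mol barrier in electronic energy above the separated molecules at B3LYP-D3(BJ)/def2-SVP in the gas phase on the endo substituted carbon at carbon path.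

Now to the transition states themselves. The charges are IAO charges and the bond orders are of Wiberg's kind, in the IAO basis, at B3LYP-D3(BJ)/def2-SVP. The transition state is early in all four paths. Taking the paths in turn, the two forming bonds have made 35% of their change in bond order on average at the transition state of the exo substituted carbon at oxygen path, and the two forming bonds have made 39% of their change in bond order on average at the transition state of the endo substituted carbon at carbon path. On the remaining two, the two forming bonds have made 37% of their change in bond order on average at the transition state of the exo substituted carbon at carbon path, and the two forming bonds have made 33% of their change in bond order on average at the transition state of the endo substituted carbon at oxygen path. As to how evenly the two forming bonds develop, in rising order of the synchronicity at the transition state: the endo substituted carbon at oxygen path, 0.60; the exo substituted carbon at oxygen path, 0.68; the endo substituted carbon at carbon path, 0.88, and the exo substituted carbon at carbon path, 0.89, about the same. Within the pair with the substituted carbon at oxygen, at the transition state of the endo substituted carbon at oxygen path, O5-C3 is less advanced than C6-C7, and C6-C7 is further along than O5-C3 at the transition state of the exo substituted carbon at oxygen path.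

Next, the atoms at the ends of the new ring bonds. The alkene carbon bearing the ring has -0.08 e on C3 at the transition state of the endo substituted carbon at oxygen path, and -0.19 e on C3 at the transition state of the endo substituted carbon at carbon path. Then comes the oxygen. In rising order of the charge on O5 at the transition state: the endo substituted carbon at oxygen path, -0.74 e, and the exo substituted carbon at oxygen path, -0.74 e, about the same; the endo substituted carbon at carbon path, -0.67 e, and the exo substituted carbon at carbon path, -0.67 e, about the same.

Does the charge on O5 go along with the barrier here?

Among the four paths, in every pair that differs in both, the lower barrier in electronic energy above the separated molecules at ωB97M-V/def2-TZVP//B3LYP-D3(BJ)/def2-SVP in the gas phase goes with the more negative charge on O5 at the transition state; in two further pairs the barrier differs though that charge does not.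

Next come the reaction energies. In rising order of the reaction energy in electronic energy between the separate, relaxed molecules of the two sides at ωB97M-V/def2-TZVP//B3LYP-D3(BJ)/def2-SVP in the gas phase: the endo substituted carbon at oxygen path, -35.9 kcal/mol, and the exo substituted carbon at oxygen path, -35.6 kcal/mol, about the same; the exo substituted carbon at carbon path, -34.4 kcal/mol, and the endo substituted carbon at carbon path, -33.9 kcal/mol, about the same.

Does the reaction energy go along with the barrier here?

Among the four paths, in every pair that differs in both, the lower barrier in electronic energy above the separated molecules at ωB97M-V/def2-TZVP//B3LYP-D3(BJ)/def2-SVP in the gas phase goes with the lower reaction energy between the separate, relaxed molecules of the two sides; in two further pairs the barrier differs though the reaction energy does not.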